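A forecaster who is handed only drawn structures sees connectivity and substituents; energies, distances and bond orders are out of view. In this case the drawings show `C[C:6]1=[CH:1]C[CH:5]=[CH:3]1.O=C[C:4](Cl)=[CH2:2]>>C[C:6]1=[CH:3][C@H:5]2C[C@@H:1]1[CH2:2][C@:4]2(Cl)C=O`, and partner A is `C[C:6]1=[CH:1]C[CH:5]=[CH:3]1`, which bears C1, C3, C5 and C6, and partner B is `[CH2:2]=[C:4](Cl)C=O`, which bears C2 and C4. Partner A is a five-membered ring with two double bonds, and its methyl group stands on C6, the neighbour of C1. In partner B, C2 is a plain methylene end, while C4 bears both the chlorine atom and the aldehyde group. It was also given which bonds change. C1-C2 forms and C5-C4 forms. Within the ring, C1-C6 drops to a single bond, C3-C5 drops to a single bond, and C6-C3 rises to a double bond. In the other molecule C2-C4 drops to a single bond. The reacting atoms form a ring of six atoms at the transition state, and the path in question is the exo one, with the carbonyl group of the aldehyde s-cis to the C2-C4 double bond.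

From these drawings the forecaster reasoned that the aldehyde group would pull electron density out of the double bond of partner B. It reasoned further that the cyclic partner should already have the shape needed for the addition, so that the barrier would lie where such additions usually have theirs. The two new bonds were expected to be unequal. The forecaster thought that the bond to the methylene end should be the more developed of the two. The bond to the carbon with chlorine and the aldehyde group was expected to stay longer, since the forecaster argued that this carbon's load of substituents and its ability to stabilise developing charge would both hold it back. Because both distances should still be long and the ring of partner A should have changed its shape only slightly, the forecaster concluded that the transition state would come early on the way to the product.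

The geometry of the saddle point is the natural place to begin. The optimised structure has a single imaginary frequency of 452i cm-1, and at the methylene end it shows a C1-C2 distance of 1.99 Å at the transition state. On this distance, the forecast of 2.10 Å for C1-C2 came out 0.11 Å too long, which counts as a hit. At the substituted end the same structure has a C5-C4 distance of 2.78 Å. The forecast of 2.45 Å for C5-C4 came out 0.33 Å too short. For reference, the finished bonds come out as a C1-C2 distance of 1.56 Å at the product end of the path and a C5-C4 distance of 1.58 Å.

How far the bonding itself has come is a separate question from distance, and it needs a convention: charges are IAO charges and bond orders are Wiberg bond orders in the IAO basis, at B3LYP-D3(BJ)/def2-SVP. In these terms C1-C2 has covered 50% of the way to its product bond order at the transition state, and C5-C4 has covered 15% of the way to its product bond order. The motion along the imaginary mode is divided in a like manner: of the stretching of the two forming bonds in the imaginary mode, C1-C2 makes up 92%. Averaged over both, the two forming bonds have made 32% of their change in bond order on average at the transition state. Concerning the position of the saddle point on the path, the blind forecast that the transition state would be early holds: the transition state is early.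

Electron density also moves between the two molecules on the way there. By the computed charges, partner A has given up 0.23 e of charge at the transition state. The frontier orbitals give the direction a background, because the gap from the HOMO of partner A to the LUMO of partner B at B3LYP-D3(BJ)/def2-SVP, 3.5 eV, is smaller than the gap from the HOMO of partner B to the LUMO of partner A at B3LYP-D3(BJ)/def2-SVP, 7.2 eV.

There remains the energy. For what follows, the level is PBE0-D3(BJ)/def2-SVP//B3LYP-D3(BJ)/def2-SVP in the gas phase and the energies are given in enthalpy, unless something else is named; a barrier is counted from the separated molecules. A decomposition is available in electronic energy: the 12.1 kcal/mol of electronic energy to distort partner A, the 10.0 kcal/mol of electronic energy to distort partner B and the electronic interaction energy of -20.5 kcal/mol between them add up to the barrier of 1.6 kcal/mol in electronic energy above the separated molecules at B3LYP-D3(BJ)/def2-SVP in the gas phase. The height of the barrier depends on the functional and basis set applied to the one set of geometries, as the comparison makes plain: on the geometries optimised at B3LYP-D3(BJ)/def2-SVP, the saddle point's and those of the minima on both sides, the barrier in enthalpy above the separated molecules in the gas phase comes to 2.9 kcal/mol at B3LYP-D3(BJ)/def2-SVP, 2.8 kcal/mol at B3LYP-D3(BJ)/6-31G(d), 7.1 kcal/mol at M06-2X/6-311+G(d,p), 10.6 kcal/mol at ωB97M-V/def2-TZVP and 0.6 kcal/mol at PBE0-D3(BJ)/def2-SVP. With regard to the value named last in that series, the blind forecast of 14.0 kcal/mol for the barrier in enthalpy above the separated molecules at PBE0-D3(BJ)/def2-SVP//B3LYP-D3(BJ)/def2-SVP in the gas phase came out 13.4 kcal/mol too high.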